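Right, everyone, look first at what the two paths share. Both start from the same pair of molecules, `CO[C:1]#[CH:2]` and `C[S:6][OH:3]`. In the alkyne, C1 carries a methoxy group, C2 carries a hydrogen, and a triple bond joins the two carbons. In the other molecule, S6 holds a methyl group and O3, and O3 holds H3. Whichever way these two meet, S6 bonds to one carbon of the triple bond, H3 moves from O3 to the other carbon, and O3 stays on S6. What happens to the carbons themselves? C1-C2 drops to a double bond, while O3-S6 rises to a double bond. On each path two bonds form and one breaks, in one reaction step.

So where is the fork? It lies in which carbon takes which atom. Here is the path named sulfur at less substituted carbon, as drawn: `CO[C:1]#[CH:2].C[S:6][OH:3]>>CO/[CH:1]=[CH:2]/[S@:6](C)=[O:3]`. C2-S6 forms at the carbon with the hydrogen, C1-H3 forms at the carbon with the methoxy group, and O3-H3 breaks. The product is `CO/C=C/[S@](C)=O`, with methoxy and sulfur on different carbons of the double bond. Now the path named sulfur at more substituted carbon: `CO[C:1]#[CH:2].C[S:6][OH:3]>>CO[C:1](=[CH2:2])[S@@:6](C)=[O:3]`. The roles swap. C1-S6 forms at the carbon with the methoxy group, C2-H3 forms, and O3-H3 breaks again, giving `C=C(OC)[S@@](C)=O`, with methoxy and sulfur on one carbon.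

That leaves you three questions. How far has each bond come at each transition state? How high is each barrier, counted from the same pair of molecules? And where do the two transition states differ?

Send the sulfur toward C2. The calculation has 1.55 Å for C1-H3 and 2.41 Å for C2-S6 and 1.10 Å for O3-H3 at the transition state of the sulfur at less substituted carbon path. Lengths tell you where the atoms stand. To say how far a bond has come you need its order, and the bond orders are of Wiberg's kind, in the IAO basis, at B3LYP-D3(BJ)/def2-SVP. For the hydrogen arriving at C1, C1-H3 has made 29% of its change in bond order at the transition state of the sulfur at less substituted carbon path. For the new bond to sulfur, C2-S6 has made 42% of its change in bond order. For the bond that breaks, O3-H3 has made 28% of its change in bond order.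

Now send the sulfur toward C1. The optimised structure has 1.47 Å for C2-H3 and 2.40 Å for C1-S6 and 1.14 Å for O3-H3 at the transition state of the sulfur at more substituted carbon path. Use the same measure. For the hydrogen arriving at C2, C2-H3 has made 35% of its change in bond order. For the new bond to sulfur, C1-S6 has made 42% of its change in bond order. For the bond that breaks, O3-H3 has made 36% of its change in bond order.

You have the geometries, so turn to the energies. Read every energy as electronic energy at ωB97M-V/def2-TZVP on geometries from B3LYP-D3(BJ)/def2-SVP in the gas phase unless the sentence names something else, and every barrier as measured from the separated molecules. Begin with the two products. In the calculation, the reaction energy in electronic energy between the separate, relaxed molecules of the two sides at ωB97M-V/def2-TZVP//B3LYP-D3(BJ)/def2-SVP in the gas phase on the sulfur at less substituted carbon path, -41.6 kcal/mol, and that on the sulfur at more substituted carbon path, -41.1 kcal/mol, are about the same. And the barriers from the shared starting point? On the computed surface, going from the sulfur at less substituted carbon path to the sulfur at more substituted carbon path lowers the barrier in electronic energy above the separated molecules at ωB97M-V/def2-TZVP//B3LYP-D3(BJ)/def2-SVP in the gas phase by 6.7 kcal/mol, from 15.1 kcal/mol to 8.4 kcal/mol. As the verdict, the sulfur at more substituted carbon path is favoured over the sulfur at less substituted carbon path, of the paths computed.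

Where do the two transition states differ? Start with O3-H3, the bond that both paths break. How long is it at each saddle point? O3-H3 at the transition state of the sulfur at more substituted carbon path, 1.14 Å, is longer than that bond at the transition state of the sulfur at less substituted carbon path, 1.10 Å. And how much of its change has it made? The share of its change in bond order that O3-H3 has made at the transition state of the sulfur at less substituted carbon path, 28%, is smaller than that at the transition state of the sulfur at more substituted carbon path, 36%. H3 is in transit between O3 and a carbon on both paths. Does one of its two bonds run ahead of the other? Take the paths in turn. At the transition state of the sulfur at less substituted carbon path, C1-H3 and O3-H3 are about equally far along. At the transition state of the sulfur at more substituted carbon path, O3-H3 and C2-H3 are about equally far along. Where on the road from reactants to products do the saddle points stand? The transition state is early in both paths.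

Set the gap you have read beside one more pair of barriers, and judge for yourselves how far it hangs on the method. As a last comparison, the barrier in electronic energy above the separated molecules at B3LYP-D3(BJ)/def2-SVP in the gas phase on the sulfur at less substituted carbon path, 9.1 kcal/mol, is higher than that on the sulfur at more substituted carbon path, 2.8 kcal/mol.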